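At the reactant end two molecules lie side by side, with every bond still as drawn. One is `C=C=N`, labelled `[C:3](=[NH:4])=[CH2:6]`: the middle carbon C3 holds a double bond to the nitrogen N4 on one side and a double bond to the methylene carbon C6 on the other. The second is `CCC(=O)NC`, labelled `CC[C:8](=O)[NH:5]C`: here the carbonyl carbon C8 is joined to the nitrogen N5, and N5 also carries a methyl group and a hydrogen.

What has to happen to reach the product `[H]/[N:4]=[C:3](/[CH2:6][C:8](=O)CC)[NH:5]C`? Reading the structures gives the list. The bond C6-C8 forms, so the methylene carbon takes up the acyl group. The bond N5-C3 forms, which places the methylamino group on the middle carbon. The bond N5-C8 breaks. The bond C6-C3 drops to a single bond. The whole reaction is `[C:3](=[NH:4])=[CH2:6].CC[C:8](=O)[NH:5]C>>[H]/[N:4]=[C:3](/[CH2:6][C:8](=O)CC)[NH:5]C`.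

The atoms C3, C6, C8 and N5 carry these changes, and at the transition state the reacting atoms form a ring of four atoms. Three things are open. Where on the path does the transition state lie? How high is it? Do the bonds change as one, or in a sequence?

Two conventions are needed to follow the path. For the bonds, the bond orders are of Wiberg's kind, in the IAO basis. For the energies, the level is B3LYP-D3(BJ)/def2-SVP in the gas phase and the energies are given in electronic energy, unless something else is named; a barrier is counted from the complex of the two partners.

Where do the four ring atoms stand at the start of the stretch? The distances to look at are those from N5 to C3 and from C6 to C8, alongside the amide bond itself. The calculation finds that at 1% of the stretch of the path in which the bonds change the electronic energy at B3LYP-D3(BJ)/def2-SVP in the gas phase is 16.1 kcal/mol above the complex of the two partners, with C6-C8 at 2.88 Å (bond order 0.01), N5-C3 at 2.22 Å (0.12), N5-C8 at 1.38 Å (1.15).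

The next thing to watch is the nitrogen N5, which holds one bond that goes and one that comes. How are its two bonds balanced at the top of the path, and what is the distance between C6 and C8 there? In the computed profile at 49% of that stretch the energy is 40.8 kcal/mol, with C6-C8 at 2.29 Å (bond order 0.30), N5-C3 at 1.54 Å (0.82), N5-C8 at 1.61 Å (0.72).

Is this point the saddle point itself? As for its location, the transition state lies at 49% of the stretch of the path in which the bonds change.

How high is the climb? The path's own level yields a barrier of 40.8 kcal/mol in electronic energy above the complex of the two partners at B3LYP-D3(BJ)/def2-SVP in the gas phase. Energies recomputed on the same geometries come out as a barrier of 42.2 kcal/mol in electronic energy above the complex of the two partners at ωB97M-V/def2-TZVP//B3LYP-D3(BJ)/def2-SVP in the gas phase.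

That leaves the question of sequence. Does the path have a resting place between the bond changes? According to the calculation, the path runs in one stage.

Within that course, which of the two new bonds comes along sooner? On this point along the path C6-C8 lags behind N5-C3.

And how does the new bond at N5 compare with the old one at the same atom? Here along the path N5-C8 lags behind N5-C3.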